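For the step `COC(=O)C[C:7]1=[C:8](C)[CH2:5][S@:2](=O)[O:9][CH2:6]1>>COC(=O)C[C:7]([C:8](C)=[CH2:5])=[CH2:6].O=[S:2]=[O:9]`, how high is the barrier, how long are the two breaking bonds at the transition state, and where on the path does that transition state stand?

The forecaster pictured the ring opening at C5-S2 and C6-O9 in a single movement. The ring as drawn holds six atoms: C5, S2, O9, C6, C7 and C8. C8 carries the methyl group, C7 carries the methylene that leads to the ester group, and S2 carries one oxygen outside the ring. In the drawn products, C8-C7 drops to a single bond, while C7-C6, C5-C8 and O9-S2 each rise to a double bond.

The forecaster reasoned that no charges would need separating, so both bonds should lengthen in one movement. The two bonds were still expected to stretch unequally. The forecaster judged the carbon-sulfur bond to be long and weak from the outset, and it reasoned that the size and polarizability of sulfur should let this bond stretch much further at the transition state than the carbon-oxygen bond. For the barrier, the forecaster reasoned that the new diene would gain conjugation and that a stable small molecule would be released. The methyl group and the ester-bearing methylene should also help, since they were thought to stabilize the developing diene. The forecaster concluded that these gains should make the step accessible. It expected a central transition state, with both breaking bonds stretched past their reactant values and the diene still incomplete.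

The step drawn here, read from left to right, is a retro-hetero-Diels-Alder loss of sulfur dioxide from a sultine to a diene.

Here the level is ωB97M-V/def2-TZVP//B3LYP-D3(BJ)/def2-SVP in the gas phase, energies are told in electronic energy with zero-point energy and a barrier is measured from the reactant at its lowest located minimum, save where something else is named. This step's numbers are for its exo transition state, which lies above the endo one. The saddle point on this path has a single imaginary frequency of 373i cm-1. The climb from the sultine comes out as a 24.3 kcal/mol barrier in electronic energy with zero-point energy above the reactant at its lowest located minimum at ωB97M-V/def2-TZVP//B3LYP-D3(BJ)/def2-SVP in the gas phase. The blind forecast of 25.0 kcal/mol for the barrier in electronic energy with zero-point energy above the reactant at its lowest located minimum at ωB97M-V/def2-TZVP//B3LYP-D3(BJ)/def2-SVP in the gas phase lies 0.7 kcal/mol over the calculated value and counts as a hit. The overall step carries a reaction energy that comes to 6.7 kcal/mol in electronic energy with zero-point energy between the separate, relaxed molecules of the two sides at ωB97M-V/def2-TZVP//B3LYP-D3(BJ)/def2-SVP in the gas phase.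

Now the geometry of the two breaking bonds. The ring starts with C5-S2 measuring 1.90 Å at the reactant end of the path and then shows C5-S2 measuring 2.28 Å at the transition state. The forecast of 2.35 Å for C5-S2 is 0.07 Å longer than the calculated value and counts as a hit. The other breaking bond has C6-O9 measuring 1.44 Å at the reactant end of the path and then C6-O9 measuring 1.97 Å at the transition state. The forecast of 2.05 Å for C6-O9 is 0.08 Å longer than the calculated value and counts as a hit. The guess that C5-S2 would stretch much further does not hold: it remains the longer bond, but C6-O9 has lengthened more.

How far have the bonds come at the saddle point? By bond order is meant the Wiberg bond order in the IAO basis, by charge the IAO charge, at B3LYP-D3(BJ)/def2-SVP. The bond order of C5-S2 at the transition state, 0.43, and that of C6-O9, 0.40, are about the same. The carbon frame of the diene carries a C5-C8 bond order of 1.37 at the transition state, a C7-C6 bond order of 1.39 and a C8-C7 bond order of 1.37. The departing fragment shows an O9-S2 bond order of 1.10. Along the path the bonds change in one stage, and along the path C6-O9 and C5-S2 change together. C5-S2 has made 50% of its change in bond order at the transition state, and C6-O9 has made 57% of its change in bond order. On average the two breaking bonds stand at 54% of their change in bond order, with a synchronicity of 0.94 at the transition state. As to the position of the saddle point on the path, the blind forecast that the transition state would be central holds: the transition state is central.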